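Which bonds have to be made and broken in `C=[C:4](C)[C:7](=[O:1])[C:3](=O)O>>[O+:1]#[C-:7].C=[C:4](C)[C:3](=O)O`, with C3-C4 made and C7-C3 and C7-C4 broken, and how high is the barrier of this step?

The steps of one class all share one pattern of changing bonds between the same elements; in this step a carbon-carbon bond forms, two carbon-carbon bonds break and a carbon-oxygen double bond becomes a triple bond; the members are steps that start from one molecule, taken from two public data sets and computed anew. Of a structure only the changing bonds, and which of them have an atom in common, decide on membership; 10 non-hydrogen atoms is the largest member's size.

The reactant `C=[C:4](C)[C:7](=[O:1])[C:3](=O)O` is an alpha-keto acid of five carbon atoms and three oxygen atoms. Its ketone carbon C7 stands between the alkene carbon C4 and the carboxyl carbon C3, and it carries O1 through a double bond. C4 bears a methyl group and a methylene end joined to it by a double bond. C3 bears a carbonyl oxygen and a hydroxyl group. In the step, C7-C3 breaks, C7-C4 breaks, C3-C4 forms as the new bond, and C7-O1 rises to a triple bond. At the saddle point three of the four labelled atoms form a ring, and the other labelled atom lies outside it. The products are carbon monoxide, `[C-:7]#[O+:1]`, in which C7 has a formal negative charge and O1 a formal positive charge, and methacrylic acid, `C=[C:4](C)[C:3](=O)O`, in which the carboxyl group stands directly on C4.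

Counted from the minimum at the reactant end of the path: electronic energies, gas phase, geometries from B3LYP-D3(BJ)/def2-SVP throughout. 70.6 kcal/mol at M06-2X/def2-TZVP, 71.2 kcal/mol at ωB97M-V/def2-TZVP: this step's barrier moves by +0.6 kcal/mol between the two. Of its class 37 steps are computed alike: for them that move has a median of +1.3 kcal/mol, and eight of ten lie between 0.0 kcal/mol and +2.0 kcal/mol: this step lies inside that span. What carries over to a next step computed alike is the barrier at M06-2X/def2-TZVP plus the class's median, with an allowance of 1.3 kcal/mol, as an estimate of the barrier at ωB97M-V/def2-TZVP: in the class itself that held for eight of ten or more of the steps. If nothing is added, this step's barrier at M06-2X/def2-TZVP is 0.6 kcal/mol off the one at ωB97M-V/def2-TZVP; the class's median added gives a sum of 71.9 kcal/mol, 0.7 kcal/mol away: within the allowance; here the barrier at M06-2X/def2-TZVP taken as it is lies nearer than the sum. This step is itself among the 37 steps counted.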